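`CC(C)/[CH:2]=[S+:8]/[O-:4].C[C:9]#[CH:3]`

Let me read the drawing. I start at C2. It carries one hydrogen and an isopropyl group, and it is double bonded to S8. S8 carries the formal positive charge. O4 is bonded to S8 and carries the formal negative charge. So the left molecule has three reacting atoms in a row: C2, S8, O4. The other molecule is a three-carbon alkyne. C3 is its terminal carbon and carries a hydrogen. C9 is the inner alkyne carbon and carries the methyl group. Here is the reaction as drawn: `CC(C)/[CH:2]=[S+:8]/[O-:4].C[C:9]#[CH:3]>>CC(C)[C@H:2]1[S:8][O:4][C:9](C)=[CH:3]1`. As drawn, from left to right, this step is a 1,3-dipolar cycloaddition of a sulfine (a thiocarbonyl oxide) to an alkyne.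

Now I count what the drawing demands. Two bonds form: C2-C3 and O4-C9. C2-S8 drops to a single bond. C3-C9 is triple on the left and double on the right. The product as drawn holds a five-membered ring. Walking round it, I meet C2, S8, O4, C9 and C3. The isopropyl group stays on C2, and the methyl group stays on C9. That settles what the drawing can tell me.

I go along the path from the reactant end, and I fix my terms. Barriers are counted from the complex of the two partners; unless something else is named they are given in electronic energy, in the gas phase, at B3LYP-D3(BJ)/def2-SVP. By bond order is meant the Wiberg bond order in the IAO basis, by charge the IAO charge. I keep the two new bonds in view and take the pairs C2 with C3 and O4 with C9. At 3% of the stretch of the path in which the bonds change the electronic energy at B3LYP-D3(BJ)/def2-SVP in the gas phase is 9.2 kcal/mol above the complex of the two partners, with C2-C3 at 2.55 Å (bond order 0.07), O4-C9 at 2.64 Å (0.05).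

Now the saddle point. Where does the transition state lie? The transition state lies at 36% of the stretch of the path in which the bonds change. Judged by how far the bond changes have come, the transition state is early. How high is the barrier? The calculation gives a barrier in electronic energy above the complex of the two partners at B3LYP-D3(BJ)/def2-SVP in the gas phase that comes to 17.1 kcal/mol. Beside it stands a barrier in electronic energy above the complex of the two partners at ωB97M-V/def2-TZVP//B3LYP-D3(BJ)/def2-SVP in the gas phase that comes to 24.4 kcal/mol.

Next I ask about the sequence. Do C2-C3 and O4-C9 change together or one after the other? Along the path C2-C3 changes before O4-C9. For the two new bonds, C2-C3 is half changed at 43% of the stretch of the path in which the bonds change, and O4-C9 is half changed at 59% of that stretch. The path has a single stage.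

Beyond the transition state I read C2-C3 and O4-C9 again. At 97% of the stretch of the path in which the bonds change the electronic energy at B3LYP-D3(BJ)/def2-SVP in the gas phase is 42.7 kcal/mol below the complex of the two partners, with C2-C3 at 1.57 Å (bond order 0.99), O4-C9 at 1.49 Å (0.95). The point at 97% of that stretch is not the path's end: its energy stands 17.6 kcal/mol above the minimum at the product end of the path. I note a reaction energy in electronic energy between the minima at the two ends of the path at B3LYP-D3(BJ)/def2-SVP in the gas phase that comes to -60.3 kcal/mol. A basis as small as def2-SVP describes oxidised sulfur poorly. With the geometries unchanged, a better level, ωB97M-V/def2-TZVP, gives this step a reaction energy of -50.7 kcal/mol.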